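`Cc1ccc(/[C:10](=[CH:5]/[CH-:1][N+:7]#[C:2]C)[CH3:6])cc1`

H6-C2 has to form and H6-C6 has to break in `Cc1ccc(/[C:10](=[CH:5]/[CH-:1][N+:7]#[C:2]C)[CH3:6])cc1>>Cc1ccc([C:10](/[CH:5]=[CH:1]\[N:7]=[CH:2]\C)=[CH2:6])cc1`. The step drawn here, read from left to right, is a [1,6] shift of hydrogen from a methyl group, cis to the dipole on the far carbon of the vinyl group, to the nitrile carbon of a C-vinyl nitrile ylide, giving a 2-azatriene.

What surrounds the hydrogen that changes place? C6 is a methyl carbon on C10, and H6 is one of its three hydrogens. C10 also bears a para-methylphenyl ring and is double-bonded to C5.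

Where do the formal charges stand in the reactant? C5 is joined by a single bond to C1, which bears one hydrogen and the formal negative charge. C1 is bonded to N7, which bears the formal positive charge and is triply bonded to C2. C2 carries a methyl group and no hydrogen.

Which carbon-carbon bonds change as drawn? C6-C10 rises to a double bond, C5-C1 rises to a double bond, and C10-C5 drops to a single bond.

What is new in the product? The product `[CH2:6]=[C:10](/[CH:5]=[CH:1]\[N:7]=[CH:2]\C)c1ccc(C)cc1` has no formal charges. C6 is now a methylene end, and C2 bears the former H6 beside its methyl group and is doubly bonded to N7.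

On geometries from B3LYP-D3(BJ)/def2-SVP throughout: electronic energies in the gas phase, with barriers from the reactant at its lowest located minimum. At M06-2X/def2-TZVP this step's barrier is 15.4 kcal/mol, at ωB97M-V/def2-TZVP 13.9 kcal/mol: a move by -1.5 kcal/mol. The moves of 166 steps computed alike in its class have the median -1.0 kcal/mol; eight of ten of those steps lie between -1.5 kcal/mol and -0.7 kcal/mol: this step lies at the lower edge of that span. Take what M06-2X/def2-TZVP gives for the barrier of a next step computed alike, add the class's median, and the result estimates the ωB97M-V/def2-TZVP barrier within an allowance of 0.5 kcal/mol: of the steps counted, eight of ten or more bear that out. This step's own barriers, 15.4 kcal/mol at M06-2X/def2-TZVP and 13.9 kcal/mol at ωB97M-V/def2-TZVP, differ by 1.5 kcal/mol; the sum with the median, 14.4 kcal/mol, is 0.5 kcal/mol off, within the allowance. This step belongs to the 166 steps counted.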